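`CC(=O)/[CH:5]=[N+:9](\C)[CH2-:2].CC(=O)N[CH:6]=[CH2:8]`

An acetyl group on C5, a methyl group on N9 and an acetamido group on C6: these are the groups at the reacting atoms of `CC(=O)/[CH:5]=[N+:9](\C)[CH2-:2].CC(=O)N[CH:6]=[CH2:8]>>CC(=O)N[C@@H:6]1[CH2:2][N:9](C)[C@@H:5](C(C)=O)[CH2:8]1`.

The step drawn here, read from left to right, is a 1,3-dipolar cycloaddition of an azomethine ylide to an alkene.

What does each molecule bring? In the ylide, C5 carries one hydrogen beside its acetyl group and is double-bonded to N9, which holds the positive charge and the methyl group. The other end of the ylide, C2, is a methylene carbon with the negative charge, singly bonded to N9. In the alkene, C6 carries one hydrogen and is bonded to the nitrogen of the acetamido group, while C8 is a plain methylene end of the double bond C8-C6.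

Which bonds change? Two bonds form. C5-C8 is a new bond from the acetyl-bearing carbon of the ylide to the methylene end of the alkene, and C2-C6 is a new bond from the methylene end of the ylide to the acetamido-bearing carbon. C8-C6 drops to a single bond, and so does C5-N9.

What is new in the product? It holds a new five-membered ring of four carbons and one nitrogen. N9 is a neutral amine nitrogen in it, and C5 and C6 are stereocentres as drawn, with the acetyl and acetamido groups on them.

The class here is one where two molecules meet at the saddle point; the barriers stand above the separated molecules, and B3LYP-D3(BJ)/def2-SVP supplied energies, geometries and harmonic frequencies, for ideal gases at 298.15 K, 1 atm each. From electronic to Gibbs free energy a barrier adds three changes: zero-point energy, thermal enthalpy, and entropy times minus the temperature. In electronic energy the barrier is 2.3 kcal/mol, in free energy 16.4 kcal/mol: this step's correction comes to +14.1 kcal/mol. The entropy term alone comes to +13.3 kcal/mol: at the saddle point two molecules move as one unit, and free motion has turned into vibration. 170 steps counted for the class: a median correction of +14.3 kcal/mol, four in five between +13.3 kcal/mol and +15.2 kcal/mol; this step's correction lies inside that range. On a further step of the class add 14.3 kcal/mol to the electronic barrier and keep a margin of 1.0 kcal/mol: that held in at least four of five counted steps. Applied here the rule yields 16.6 kcal/mol, the calculation 16.4 kcal/mol; that leaves 0.2 kcal/mol, which is inside the margin.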